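`COC(=O)[c:4]1[n:7][n:9][n:3](C(OC)OC)[n:5]1`

Two substituents sit on the tetrazole ring in this case. A methyl ester group stands on C4, the ring carbon, and a dimethoxymethyl group stands on N3, so each of these two atoms carries a group of its own. The five ring atoms run C4, N7, N9, N3, N5 and back to C4. N5 lies between C4 and N3 and bears no substituent, and N7 and N9 bear none either. The reaction as drawn is `COC(=O)[c:4]1[n:7][n:9][n:3](C(OC)OC)[n:5]1>>COC(=O)[C:4]#[N+:5][N-:3]C(OC)OC.[N:7]#[N:9]`.

As drawn, from left to right, this step is a loss of dinitrogen from a 2,5-disubstituted tetrazole to a nitrile imine.

Two bonds break, C4-N7 and N3-N9, and both are bonds of the ring. N7 and N9 leave as `N#N`, joined to each other by a triple bond. The other fragment is `COC(=O)[C:4]#[N+:5][N-:3]C(OC)OC`, an open chain in which the ester group remains on C4 and the dimethoxymethyl group remains on N3. As drawn there, C4 and N5 are joined by a triple bond, N5 bears a formal positive charge, N3 bears a formal negative charge, and N3 stays bonded to N5. The drawing leaves three matters open: the order of the two bond breakings, the place of the transition state on the path, and its height.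

What follows is electronic energy at B3LYP-D3(BJ)/def2-SVP in the gas phase wherever nothing else is named, with each barrier counted from the minimum at the reactant end of the path. Bond orders are Wiberg bond orders in the IAO basis and charges are IAO charges.

The atoms to watch along the path are N3 and N9, and C4 and N7. 26% into the stretch of the path in which the bonds change, the electronic energy at B3LYP-D3(BJ)/def2-SVP in the gas phase stands at 26.5 kcal/mol above the minimum at the reactant end of the path; C4-N7 is 1.39 Å long (bond order 1.15), N3-N9 is 1.90 Å long (0.63).

Do these two bonds break together or one after the other? Along the path C4-N7 lags behind N3-N9. N3-N9 reaches half of its change at 25% of the stretch of the path in which the bonds change, and C4-N7 reaches half of its change at 63% of that stretch.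

Where does the transition state lie? The transition state comes at 68% of that stretch. Judged by how far the bond changes have come at the transition state, 73% on average (under 40% early, over 60% late), the transition state is late; the per cent of the stretch says where it lies on the way, which is another measure.

How high does it stand? The computed profile has a 38.8 kcal/mol barrier in electronic energy above the minimum at the reactant end of the path at B3LYP-D3(BJ)/def2-SVP in the gas phase, and beside it stands a 47.5 kcal/mol barrier in electronic energy above the minimum at the reactant end of the path at ωB97M-V/def2-TZVP//B3LYP-D3(BJ)/def2-SVP in the gas phase. The path runs in two stages through a single transition state, with no minimum between them.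

A further point brings the eye back to C4-N7 and N3-N9. 75% into the stretch of the path in which the bonds change, the electronic energy at B3LYP-D3(BJ)/def2-SVP in the gas phase stands at 37.8 kcal/mol above the minimum at the reactant end of the path; C4-N7 is 1.92 Å long (bond order 0.34), N3-N9 is 2.37 Å long (0.17).

The point at 75% of that stretch is not the path's end: its energy stands 20.3 kcal/mol above the minimum at the product end of the path. The calculation gives a reaction energy in electronic energy between the minima at the two ends of the path at B3LYP-D3(BJ)/def2-SVP in the gas phase that comes to 17.5 kcal/mol.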